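Let us start with what the forecaster could see and what it could not. It had the two drawn molecules, the list of bonds that change, and the question; it had no energy, no length and no bond order from any calculation. On the board: partner A is `[CH2:7]=[CH:2]C`, which bears C2, H2, C7 and H7, and partner B is `[CH2:6]=[N:5]CC`, which bears N5 and C6. Reading the drawing, four bonds to hydrogen are at stake. C2-H2 breaks and N5-H2 forms, which carries one hydrogen from carbon to nitrogen. C7-H7 breaks and C6-H7 forms, which carries the other hydrogen from carbon to carbon. Count the reacting atoms round, C2, H2, N5, C6, H7, C7, and we have a ring of six. What is left behind is `C#CC`, and the other product is `CCNC`.

Now the reasoning from the structures alone. The forecaster pictured both hydrogens moving across that ring without radicals or ions. The forecaster reasoned that making an alkyne from an alkene would be costly, and that reducing the imine would give back only a part of that cost. It reasoned that the methyl group on C2 would offer no real help to the developing triple bond. The forecaster thought that the ethyl group on nitrogen would do hardly anything for N5 as the receiver of H2. From an energetically unfavourable step the forecaster inferred that the climb should be high. On the same reasoning the saddle point was expected to be late and to look like the products. The breaking C2-H2 contact should then be strongly stretched, while the forming N5-H2 contact should already be close to an ordinary bond between nitrogen and hydrogen.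

We turn to the calculation, geometry before energy. For the overall course, the path runs in one stage. The saddle point shows C6-H7 at 1.37 Å and N5-H2 at 1.16 Å and C7-H7 at 1.35 Å and C2-H2 at 1.52 Å at the transition state. For scale, the calculation gives a C2-H2 distance of 1.10 Å at the reactant end of the path, and at the other side it gives an N5-H2 distance of 1.02 Å at the product end of the path. How far along is each bond? A word on definitions: charges are IAO charges and bond orders are Wiberg bond orders in the IAO basis, at B3LYP-D3(BJ)/def2-SVP. For the hydrogen that goes to nitrogen, C2-H2 stands at 69% of its change in bond order at the transition state, and N5-H2 stands at 67% of its change in bond order. For the hydrogen that travels from carbon to carbon, C7-H7 stands at 51% of its change in bond order, and C6-H7 stands at 50% of its change in bond order. Over the whole ring, the four forming and breaking bonds have made 59% of their change in bond order on average.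

How high is the climb? The convention comes in here: energies are given in electronic energy at ωB97M-V/def2-TZVP//B3LYP-D3(BJ)/def2-SVP in the gas phase, unless something else is named, and a barrier is counted from the separated molecules. The calculation gives a barrier of 59.8 kcal/mol in electronic energy above the separated molecules at ωB97M-V/def2-TZVP//B3LYP-D3(BJ)/def2-SVP in the gas phase. For the two sides of the equation it gives a reaction energy of 17.1 kcal/mol in electronic energy between the separate, relaxed molecules of the two sides at ωB97M-V/def2-TZVP//B3LYP-D3(BJ)/def2-SVP in the gas phase. What does the climb consist of? In the calculation, the 69.6 kcal/mol of electronic energy to distort partner A, the 14.5 kcal/mol of electronic energy to distort partner B and the electronic interaction energy of -32.7 kcal/mol between them add up to the barrier of 51.4 kcal/mol in electronic energy above the separated molecules at B3LYP-D3(BJ)/def2-SVP in the gas phase.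

Then we go down the board item by item. On the barrier: the blind forecast of 58.0 kcal/mol for the barrier in electronic energy above the separated molecules at ωB97M-V/def2-TZVP//B3LYP-D3(BJ)/def2-SVP in the gas phase came out 1.8 kcal/mol too low, which counts as a hit. On the breaking bond at C2: the blind forecast of 1.42 Å for C2-H2 at the transition state came out 0.10 Å too short, which counts as a hit. On the new bond at nitrogen: the forecast of 1.28 Å for N5-H2 came out 0.12 Å too long, which counts as a hit. On the position of the saddle point along the path: the blind forecast that the transition state would be late does not hold: the transition state is central.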